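The forecaster thought at once of a nitroso group moving from carbon to oxygen while a small ring closes. The drawn structures give the frame for that reading. The reactant `C[CH:6](C[C:4](N)=[O:2])[N:3]=O` carries a nitroso group on C6, the carbon that also bears a methyl group, and one methylene group separates C6 from the amide carbon C4. In the product `C[CH:6]1C[C:4]1(N)[O:2][N:3]=O` a three-membered carbon ring appears, and C4 holds both the amino group and an oxygen that is tied to the nitroso nitrogen. Written with its labels, the step is `C[CH:6](C[C:4](N)=[O:2])[N:3]=O>>C[CH:6]1C[C:4]1(N)[O:2][N:3]=O`. C6-N3 breaks, N3-O2 forms, C6-C4 forms, and C4-O2 drops to a single bond.

The forecaster reasoned that the product side gives up a strong carbonyl group and receives a small ring and a weak link between nitrogen and oxygen. A step that pays so much should, in the forecaster's view, have a transition state that looks like the product, and its barrier was expected to lie near the upper range of thermal rearrangements. The forecaster pictured N3 as a pivot that would swing from C6 to O2. It reasoned that the amide oxygen would be a weak nucleophile and the nitroso nitrogen a poor electrophile (probably a mistake, since a C-nitroso nitrogen is usually a good electrophile), so in its view the new bond to oxygen should form only once the bond from carbon to nitrogen has been stretched. The forecaster thought that the methyl group and the amino group would help somewhat, but that neither could offset the cost. The breaking bond was expected to be stretched beyond its normal length at the saddle point, and the forming bond to oxygen was expected to be fairly short already.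

The geometry comes before the energy. In the computed transition state the reacting atoms C6, C4, O2 and N3 form a ring of four atoms. The bond that is given up starts from C6-N3 measuring 1.49 Å at the reactant end of the path, and the optimised saddle point has C6-N3 measuring 2.51 Å at the transition state. On this distance, the forecast of 2.10 Å for C6-N3 came out 0.41 Å too short. The new link from nitrogen to oxygen appears there as N3-O2 measuring 1.86 Å, on its way to N3-O2 measuring 1.41 Å at the product end of the path. The blind forecast of 1.80 Å for N3-O2 at the transition state came out 0.06 Å too short, which counts as a hit. The ring-closing contact is found as C6-C4 measuring 1.74 Å, and it ends as C6-C4 measuring 1.51 Å at the product end of the path.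

How far has each bond come? For what follows, the bond orders are of Wiberg's kind, in the IAO basis and the charges are IAO charges, at B3LYP-D3(BJ)/def2-SVP. By that count, C6-N3 stands at 81% of its change in bond order at the transition state, while N3-O2 stands at 47% of its change in bond order. For the ring closure, C6-C4 stands at 64% of its change in bond order. The carbonyl link is seen as C4-O2 with a bond order of 1.18. Across the set, on average the three forming and breaking bonds stand at 64% of their change in bond order, and the calculation assigns a synchronicity of 0.87 at the transition state. As to the place of the saddle point on the path, the blind forecast that the transition state would be late holds: this is a late transition state.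

There remains the height of the step. Here energies are given in electronic energy at ωB97M-V/def2-TZVP//B3LYP-D3(BJ)/def2-SVP in the gas phase, unless something else is named, and a barrier is counted from the minimum at the reactant end of the path. The two minima are separated by a 40.9 kcal/mol reaction energy in electronic energy between the minima at the two ends of the path at ωB97M-V/def2-TZVP//B3LYP-D3(BJ)/def2-SVP in the gas phase. The climb to the saddle point comes out as a barrier of 69.9 kcal/mol in electronic energy above the minimum at the reactant end of the path at ωB97M-V/def2-TZVP//B3LYP-D3(BJ)/def2-SVP in the gas phase. Against that figure, the blind forecast of 55.0 kcal/mol for the barrier in electronic energy above the minimum at the reactant end of the path at ωB97M-V/def2-TZVP//B3LYP-D3(BJ)/def2-SVP in the gas phase came out 14.9 kcal/mol too low.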